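The bonds first, and only on the evidence of the drawing: `COC(=O)C[C:4]1=[CH:7][O:5][C:9]1(C)C>>COC(=O)C[C:4]([CH:7]=[O:5])=[C:9](C)C`. O5-C9 is the one bond that breaks, and the drawing shows no bond forming between atoms that were apart. Check the rest, atom by atom. C7-C4 drops to a single bond. O5-C7 rises to a double bond. C4-C9 rises to a double bond. The atoms C9, C4, C7 and O5 stay linked as a chain on the right-hand side, with the link between O5 and C9 gone.

The reactant is drawn with a four-membered ring. Its members, read round the drawing, are C4, C7, O5 and C9. C9 carries two methyl groups. C7 carries one hydrogen. C4 carries a methylene group, which is joined to the ester group. Both methyl groups and the ester group stand unchanged on the right-hand side. There, C4 is bonded to C7, to C9 and to the methylene group, while C7 and O5 make up an aldehyde group.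

The step drawn here, read from left to right, is a four-electron ring opening of a 2H-oxete.

A drawing names the bonds; energies have to come from the calculation, and its terms come first. For the energies, here the level is B3LYP-D3(BJ)/def2-SVP in the gas phase, energies are told in electronic energy and a barrier is measured from the minimum at the reactant end of the path, save where something else is named. For the bonds, the bond orders are of Wiberg's kind, in the IAO basis.

Take the breaking bond and ask for its length and its order. What is left of O5-C9 once the path has gone some way? Once 52% of the stretch of the path in which the bonds change lies behind, the electronic energy at B3LYP-D3(BJ)/def2-SVP in the gas phase has come to 24.5 kcal/mol above the minimum at the reactant end of the path; O5-C9 measures 2.03 Å (bond order 0.48). And at which point does O5-C9 reach the midpoint of its change? O5-C9 reaches half of its change at 53% of the stretch of the path in which the bonds change.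

Now the saddle point, which a sceptic places by evidence alone. Where does the transition state lie? The transition state comes at 58% of that stretch. How far has the bond change come there? Judged by how far the bond change has come at the transition state, 57% (under 40% early, over 60% late), the transition state is central; the per cent of the stretch says where it lies on the way, which is another measure. Along the path the bonds change in one stage. How high does the saddle point stand over the reactant end? The calculation gives a 24.8 kcal/mol barrier at B3LYP-D3(BJ)/def2-SVP in the gas phase, in electronic energy, above the minimum at the reactant end of the path, with a 28.8 kcal/mol barrier at ωB97M-V/def2-TZVP//B3LYP-D3(BJ)/def2-SVP in the gas phase, in electronic energy, above the minimum at the reactant end of the path beside it.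

Back to the atoms O5 and C9. How much of O5-C9 survives at the close of the stretch? Once 100% of the stretch of the path in which the bonds change lies behind, the electronic energy at B3LYP-D3(BJ)/def2-SVP in the gas phase has come to 15.5 kcal/mol above the minimum at the reactant end of the path; O5-C9 measures 2.40 Å (bond order 0.12).

One caution: at 100% of that stretch the path is not yet at its end: the energy there lies 38.7 kcal/mol above the minimum at the product end of the path. The calculation finds a -23.2 kcal/mol reaction energy at B3LYP-D3(BJ)/def2-SVP in the gas phase, in electronic energy, between the minima at the two ends of the path.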